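Notes for later, starting from what sits at the reacting atoms as drawn: `CCOC(=O)c1ccc([CH2:2][c:5]2[n:4][o:1][c:3](=O)[o:8]2)cc1>>CCOC(=O)c1ccc([CH2:2][N:4]=[C:5]=[O:8])cc1.O=[C:3]=[O:1]`. As drawn, from left to right, this step is a loss of carbon dioxide from a dioxazolone to an isocyanate (the Lossen type).

The left side is a single molecule. Its benzene ring carries an ethyl ester group and, para to that, a methylene group, C2. The dioxazolone is a five-membered ring of two carbons, one nitrogen and two oxygens. Going round it once gives C5, N4, O1, C3, O8 and back to C5. C2 is bonded to C5, the one ring carbon with a carbon substituent. C3 is the carbonyl carbon of the ring: it carries an oxygen outside the ring, an atom with no label. N4 and both ring oxygens carry no substituent.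

The right side is two molecules. One is the isocyanate, with C2 bonded to N4 and the chain running on through C5 to O8, a terminal oxygen. The other is carbon dioxide, with C3 between O1 and the unlabelled oxygen.

One bond is new: C2-N4 forms, joining the methylene carbon to the nitrogen. Three bonds are gone: C2-C5 breaks, the link from the methylene carbon to the ring; N4-O1 breaks, the link between nitrogen and oxygen in the ring; C3-O8 breaks, the link between the carbonyl carbon and the other ring oxygen. C5-O8 rises to a double bond, and O1-C3 rises to a double bond.

The class is one in which one molecule becomes two; everything here is at B3LYP-D3(BJ)/def2-SVP in the gas phase, the geometries and harmonic frequencies too; for both reaction energies the reactant side's energy is taken off the product side's: a difference between the separate, relaxed molecules of the two sides. This step's reaction energy is -38.6 kcal/mol in electronic energy and -41.2 kcal/mol with zero-point energy: a correction of -2.6 kcal/mol. The correction is a change in zero-point energy, the energy that every vibration keeps even at absolute zero: one molecule ends as two, so some vibrations have turned into free motion, and the product side holds less zero-point energy. For the 8,144 computed steps of whatever class in which one molecule becomes two, the largest with 24 non-hydrogen atoms, the corrections have their median at -3.8 kcal/mol; -5.0 kcal/mol to -2.4 kcal/mol holds four in five; for a step whose class is not counted, that gives: electronic reaction energy less 3.8 kcal/mol, margin 1.4 kcal/mol. For the 256 steps counted in this class alone the correction has a median of -2.6 kcal/mol and spans -2.8 kcal/mol to -2.5 kcal/mol in four cases of five; this step's own correction lies inside that range. For a further step of the class: take 2.6 kcal/mol off its electronic reaction energy to obtain the one with zero-point energy; margin 0.2 kcal/mol, as far as that range reaches from the median; both margins are on the correction between the two kinds of energy, neither on the level's own error. Here the rule by the count of molecules yields -42.4 kcal/mol and the calculation -41.2 kcal/mol: a gap of 1.2 kcal/mol, inside that rule's margin of 1.4 kcal/mol. With the class's median, -38.6 kcal/mol less 2.6 kcal/mol, the estimate for this step, -41.2 kcal/mol, meets the computed value to the tenth; here the class's rule comes nearer.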